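In the reaction `O=[S:10]1(=O)[CH2:1][CH:8]=[CH:5][C:2](Oc2ccccc2)=[CH:3][CH2:9]1>>O=[S:10]=O.c1ccc(O/[C:2](=[CH:5]/[CH:8]=[CH2:1])[CH:3]=[CH2:9])cc1`, the sulfur S10 of the reactant carries two oxo oxygens and is bonded to the two methylene carbons C1 and C9, the carbons at the two bonds that are lost. The step drawn here, read from left to right, is a cheletropic loss of sulfur dioxide from a 2,7-dihydrothiepine 1,1-dioxide to a hexa-1,3,5-triene whose middle double bond is cis along the chain.

The reactant is a seven-membered cyclic sulfone. Starting at S10, its ring runs through C1, C8, C5, C2, C3 and C9 and returns to S10. C8 and C3, the neighbours of the methylene carbons, each carry one hydrogen and each belong to a ring double bond: C8-C5 on one side of the ring and C2-C3 on the other. C5 carries one hydrogen as well. C2, which lies between C5 and C3, has no hydrogen; it carries a phenoxy group, bonded through the oxygen.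

The product side holds two separate molecules. One is sulfur dioxide, in which S10 is bonded to its two oxygens and to no carbon. The other is an open-chain phenyl ether of six chain carbons, ordered C1, C8, C5, C2, C3, C9, with the methylene carbons C1 and C9 as its two ends. In this triene, the phenoxy oxygen stands on C2, a carbon of the middle double bond.

C1-S10 breaks and C9-S10 breaks, and no new bond joins two atoms that were unbonded in the reactant. Along the carbon chain, C1-C8 rises to a double bond, C5-C2 rises to a double bond and C3-C9 rises to a double bond, while C8-C5 drops to a single bond and C2-C3 drops to a single bond.

Electronic energies in the gas phase are used throughout; reaction energies are differences between the separate, relaxed molecules of the two sides; the geometries come from B3LYP-D3(BJ)/def2-SVP and stay the same at both levels. This step's reaction energy is 2.1 kcal/mol at B3LYP/def2-SVP and 11.9 kcal/mol at B3LYP-D3(BJ)/def2-SVP, a shift of +9.8 kcal/mol. For this class (137 counted steps), the median shift is +8.9 kcal/mol and eight of ten fall between +8.4 kcal/mol and +9.9 kcal/mol; this step, one of those counted, lies inside that span. On a further step of the class, its reaction energy at B3LYP/def2-SVP plus 8.9 kcal/mol stands for the one at B3LYP-D3(BJ)/def2-SVP, with a margin of 1.0 kcal/mol, that span's farthest reach from its median; the margin is on the shift between the two levels alone, not on how accurate either level is. Applied to this step, the rule turns 2.1 kcal/mol into 11.0 kcal/mol (plus 8.9 kcal/mol), where B3LYP-D3(BJ)/def2-SVP gives 11.9 kcal/mol; the difference, 0.9 kcal/mol, is inside the margin. On the same geometries the more reliable ωB97M-V/def2-TZVP gives this step a reaction energy of +20.0 kcal/mol.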